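A synthetic chemist starts with what hangs on the reacting atoms in this drawing: `COC(=O)O[C@H]1C[C@@H:6]2[CH:5]=[C:3](C(=O)OC)[C@H:2]1[O:4][C:1]2=O>>COC(=O)O[C@H]1C[CH:6]=[CH:5][C:3](C(=O)OC)=[CH:2]1.O=[C:1]=[O:4]`. As drawn, from left to right, this step is a retro-Diels-Alder loss of carbon dioxide from the bicyclic adduct of a 2-pyrone and an alkene. The core of the reactant is a six-membered carbon ring, spanned by a two-atom lactone bridge. C2 and C6 are the bridgeheads, and each carries one hydrogen. C2 holds the bridge oxygen O4, and C6 holds the carbonyl carbon C1, which also bears a doubly bonded oxygen. The ring double bond runs between C5 and C3. C3 carries a methyl ester and is joined to C2; C5 carries a hydrogen and is joined to C6. On its other side, C2 is joined to a ring carbon that bears a methyl carbonate group through oxygen, and a methylene carbon links that ring carbon to C6. Two bonds break: C6-C1 and C2-O4. The lactone bridge comes away whole as carbon dioxide, `O=[C:1]=[O:4]`, and O4-C1 rises to a double bond. In the ring, C5-C3 drops to a single bond, while C6-C5 and C3-C2 each rise to a double bond. The ring that remains, `COC(=O)O[C@@H]1[CH:2]=[C:3](C(=O)OC)[CH:5]=[CH:6]C1`, is a cyclohexadiene with its two double bonds conjugated; C2 and C6 are now alkene carbons bearing one hydrogen each, and the ester stands on a diene carbon. The geometries come from B3LYP-D3(BJ)/def2-SVP; the barriers, electronic energies in the gas phase, count from the reactant at its lowest located minimum. At B3LYP-D3(BJ)/def2-SVP this step's barrier is 32.8 kcal/mol, at ωB97M-V/def2-TZVP 39.4 kcal/mol: a move by +6.6 kcal/mol. Over 244 steps of the class, computed alike, that change has a median of +6.9 kcal/mol; its middle eight tenths run from +6.3 kcal/mol to +7.3 kcal/mol: this step lies inside that span. The rule to carry over to a next step of this class computed alike: barrier at B3LYP-D3(BJ)/def2-SVP plus the class's median gives the barrier at ωB97M-V/def2-TZVP, within 0.6 kcal/mol for eight of ten or more of the steps counted. Taken as it is, this step's barrier at B3LYP-D3(BJ)/def2-SVP misses the one at ωB97M-V/def2-TZVP by 6.6 kcal/mol; with the median added the sum reads 39.7 kcal/mol and misses by 0.3 kcal/mol: within the allowance. The 244 steps counted include this step.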